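For `N[C@@H:2]1[C:9](=O)[O:5][CH2:4]1>>[O:5]=[CH2:4].N[CH:2]=[C:9]=O`, the bonds to be broken are C2-C4 and O5-C9, and those to gain a second bond are C2-C9 and C4-O5. A class here gathers steps in which the same bonds change; in this step a carbon-carbon bond breaks, a carbon-oxygen bond breaks, a carbon-carbon single bond becomes a double bond and a carbon-oxygen single bond becomes a double bond; its fellow members are steps that start from one molecule, from two public data sets, recomputed here. In the steps of one class the same bonds change and the same ones share an atom; the members have at most 9 non-hydrogen atoms.

The reactant `N[C@H:2]1[CH2:4][O:5][C:9]1=O` is a four-membered cyclic ester, whose ring runs from C2 through C9 and O5 to C4 and closes back on C2. C9 is the carbonyl carbon of the ester group: it carries an oxygen outside the ring by a double bond, and its two ring neighbours are O5 and C2. C2 is the stereocentre of the molecule and bears the amino group and one hydrogen. C4 is a methylene carbon. O5 has only its two ring bonds. The two bonds that break stand opposite each other in the ring, which leaves two fragments of two heavy ring atoms each. One fragment is formaldehyde, `[CH2:4]=[O:5]`, in which O5 is a carbonyl oxygen on the methylene carbon C4. The other is aminoketene, `N[CH:2]=[C:9]=O`, in which C2 bears the amino group and its hydrogen and is double-bonded to C9, and C9 has two double bonds, one to C2 and one to its oxygen. The stereocentre at C2 is gone.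

Both barriers are electronic energies in the gas phase, counted from the minimum at the reactant end of the path, on geometries from B3LYP-D3(BJ)/def2-SVP. This step's barrier reads 51.3 kcal/mol at B3LYP-D3(BJ)/def2-SVP and 58.7 kcal/mol at ωB97M-V/def2-TZVP, a move by +7.4 kcal/mol. Over 99 steps of the class, computed alike, that change has a median of +3.8 kcal/mol; its middle eight tenths run from +1.7 kcal/mol to +5.4 kcal/mol: this step lies over the upper end of that span. The barrier at B3LYP-D3(BJ)/def2-SVP with the class's median added came within 2.1 kcal/mol of the barrier at ωB97M-V/def2-TZVP in eight of ten or more of these steps: allow for as much on a next step of the class. This step's own barriers, 51.3 kcal/mol at B3LYP-D3(BJ)/def2-SVP and 58.7 kcal/mol at ωB97M-V/def2-TZVP, differ by 7.4 kcal/mol; adding the median gives 55.1 kcal/mol and leaves 3.6 kcal/mol: outside the allowance. This step is one of the 99 steps counted.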